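`O=[C:3]1[CH2:1][C@H:5](c2ccc(Br)cc2)[O:8]1>>O=[C:3]=[O:8].Brc1ccc([CH:5]=[CH2:1])cc1`

`N#Cc1ccc([C@@H:5]2[CH2:1][C:3](=O)[O:8]2)cc1>>N#Cc1ccc([CH:5]=[CH2:1])cc1.O=[C:3]=[O:8]`

Read from left to right, both reactions drawn here are of one class: each is a loss of carbon dioxide from a beta-lactone ([2+2] cycloreversion to an alkene).

The bromine atom of the 4-bromophenyl member stands as a cyano group in the 4-cyanophenyl member, and the rest of the two drawings is the same, apart from the opposite configuration at C5, which does not affect the barriers. Each starting molecule is a beta-lactone, with a four-membered ring of three carbons and one oxygen. Going round the ring, the methylene carbon C1 is joined to the carbonyl carbon C3, C3 to the ring oxygen O8, O8 to C5, and C5 back to C1. C5 also carries one hydrogen and a benzene ring. In both reactions the ring bonds C1-C3 and C5-O8 break, and no bond forms between atoms that were apart. C1-C5 rises to a double bond, and O8-C3 rises to a double bond. The changed group sits further off from the reacting atoms: the benzene ring is bonded directly to C5, an atom whose bond to O8 breaks, and the bromine atom or the cyano group stands on the ring carbon opposite that attachment. The products are carbon dioxide, which holds C3 and O8, and a styrene that keeps the bromine atom or the cyano group on its ring, with C5 and C1 as its two alkene carbons.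

Both members' barriers are counted from the reactant at its lowest located minimum; no lower barrier is named where the two lie within 1.0 kcal/mol; all barriers here come from one level, B3LYP-D3(BJ)/def2-SVP, in the gas phase; the geometries come from B3LYP-D3(BJ)/def2-SVP for both kinds of energy, the harmonic frequencies from the same level; the free energies are for 298.15 K, each molecule taken as an ideal gas at 1 atm.

The 4-bromophenyl member's barrier stands at 32.0 kcal/mol and the 4-cyanophenyl member's at 34.0 kcal/mol in electronic energy, a gap of 2.0 kcal/mol with the 4-bromophenyl member as the lower.

In free energy one finds a barrier of 29.1 kcal/mol for the 4-bromophenyl member and of 31.0 kcal/mol for the 4-cyanophenyl member: the 4-bromophenyl member has the lower barrier, by 1.9 kcal/mol.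

The change from electronic energy to free energy moves the 4-bromophenyl member's barrier by -2.9 kcal/mol and the 4-cyanophenyl member's by -3.0 kcal/mol: the gap (the 4-cyanophenyl member's barrier less the 4-bromophenyl member's) goes from +2.0 kcal/mol to +1.9 kcal/mol and so moves by 0.1 kcal/mol.

Over 196 counted pairs, made of 106 reactions of this class, 3.1 kcal/mol is the median size of a barrier's move and 0.3 kcal/mol that of a gap's; eight of ten gaps move by 0.7 kcal/mol or less; among the 151 pairs with a called gap in electronic energy the order is the same in free energy for 142, the other way round for none and too close to call for 9; this pair is among those counted.

Turning to a further pair of the class, the gap in electronic energy carries over to free energy as it is, within 0.7 kcal/mol in eight cases of ten; a single barrier is another matter: its median move, 3.1 kcal/mol, is at least twice the gap's, 0.3 kcal/mol; these numbers leave aside how near the harmonic treatment comes to the truth.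

With 0.1 kcal/mol, the move of this pair's gap lies within the allowance of 0.7 kcal/mol; the 4-bromophenyl member has the lower barrier in electronic energy and in free energy alike: the order holds.

How often such an estimate holds was counted on some computed cases of the class; for further cases it may hold less often.

Outside that comparison, on the same geometries, the more reliable ωB97M-V/def2-TZVP gives electronic barriers of 39.2 kcal/mol for the 4-bromophenyl member and 41.2 kcal/mol for the 4-cyanophenyl member.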